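What sits at the reacting atoms? The molecule `[CH:1]#[N+:5][NH-:7]` is a chain of three atoms, C1, N5 and N7, and no carbon group stands on it: C1 bears one hydrogen and N7 bears one hydrogen. The formal positive charge lies on the central N5, the formal negative charge on N7. The alkene `CO/[CH:6]=[CH:9]/C` bears a methoxy group on C6 and a methyl group on C9, each carbon with one hydrogen as well, and the two groups stand trans across the double bond as drawn.

The reaction as drawn is `[CH:1]#[N+:5][NH-:7].CO/[CH:6]=[CH:9]/C>>CO[C@@H:6]1[CH:1]=[N:5][NH:7][C@H:9]1C`.

As drawn, from left to right, this step is a 1,3-dipolar cycloaddition of a nitrile imine to an alkene.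

Which end of the nitrile imine meets which end of the alkene? As drawn, C1 meets C6, the carbon with the methoxy group, and N7 meets C9, the carbon with the methyl group. Two bonds form, C1-C6 and N7-C9.

What becomes of the multiple bonds? C1-N5, triple as drawn in the nitrile imine, drops to a double bond. C6-C9 drops to a single bond.

Which atoms make up the saddle point? There the reacting atoms C1, N5, N7, C9 and C6 form a ring of five atoms.

What is new in the product `CO[C@@H:6]1[CH:1]=[N:5][NH:7][C@H:9]1C`? It holds a five-membered ring, closed by the new bonds C1-C6 and N7-C9. C1 now bears a double bond to N5, N7 keeps its hydrogen, and the formal charges are gone. C6 and C9 are stereocentres as drawn, with the methoxy group on C6 and the methyl group on C9.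

Both barriers are electronic energies in the gas phase, counted from the separated molecules, on geometries from B3LYP-D3(BJ)/def2-SVP. At B3LYP-D3(BJ)/def2-SVP this step's barrier is 9.5 kcal/mol, at ωB97M-V/def2-TZVP 12.7 kcal/mol: a move by +3.2 kcal/mol. Eight of ten of the 173 steps of its class computed alike show a move between +3.0 kcal/mol and +5.3 kcal/mol, with a median of +3.7 kcal/mol: this step lies inside that span. What to allow for on a next step of this class computed alike: 1.6 kcal/mol around the barrier at B3LYP-D3(BJ)/def2-SVP with the class's median added, as in eight of ten or more of these steps. This step's own sum, 13.2 kcal/mol, misses its barrier at ωB97M-V/def2-TZVP by 0.5 kcal/mol: within the allowance.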